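`C/[CH:8]=[CH:1]\[CH2:7][O:2]/[CH:9]=[CH:6]/c1cccc(C#N)c1`

On the vinyl side of the ether, C6 carries an aryl ring with a cyano group at its meta position, and C9, its partner in the double bond, is bonded to O2. On the allyl side, C8 carries a methyl group and is double-bonded to C1, and C7, a methylene carbon joined to C1, is the carbon on O2. The reaction as drawn is `C/[CH:8]=[CH:1]\[CH2:7][O:2]/[CH:9]=[CH:6]/c1cccc(C#N)c1>>C[C@@H:8]([CH:1]=[CH2:7])[C@H:6](c1cccc(C#N)c1)[CH:9]=[O:2]`. In the drawing, C6-C8 forms and O2-C7 breaks. C9-O2 rises to a double bond and C7-C1 rises to a double bond, while C6-C9 and C1-C8 each drop to a single bond. As drawn, from left to right, this step is a Claisen-type [3,3]-sigmatropic rearrangement of an allyl vinyl or allyl aryl ether, sulfide or amine.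

What would these groups do to the barrier and to the timing of the bonds? The forecaster reasoned that the aryl group on C6 would lower the barrier, and it thought that the methyl group on C8 would help as well. The forecaster expected C6-C8 to change before O2-C7, because the aryl group would stabilise the developing bond and the oxygen would keep its breaking bond intact for longer. The transition state should sit roughly midway, since bond forming and bond breaking would both be under way there. The path should run in a single stage through one transition state, with no intermediate.

The level is B3LYP-D3(BJ)/def2-SVP in the gas phase, the energies are given in electronic energy and a barrier is counted from the minimum at the reactant end of the path, unless something else is named. Bond orders are Wiberg bond orders in the IAO basis. In the calculation, for the pair C6-C8 and O2-C7, the point at 4% of the stretch of the path in which the bonds change has an electronic energy at B3LYP-D3(BJ)/def2-SVP in the gas phase of 13.0 kcal/mol above the minimum at the reactant end of the path, with 2.73 Å for C6-C8 (bond order 0.04), 1.54 Å for O2-C7 (0.83).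

Where on this stretch does the transition state lie? The transition state lies at 40% of the stretch of the path in which the bonds change. The blind forecast that the transition state would be central holds: the two forming and breaking bonds have made 44% of their change in bond order at the transition state, on average: by that measure (under 40% early, over 60% late) it is central; where it lies on the way, in per cent of the stretch, is another measure.

Do C6-C8 and O2-C7 change together, or one after the other? The blind forecast that C6-C8 would change before O2-C7 along the path does not hold: along the path O2-C7 changes before C6-C8. O2-C7 has made half of its change by 31% of the stretch of the path in which the bonds change, and C6-C8 has made half of its change by 61% of that stretch. O2-C7 is further along than C6-C8 at the transition state.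

What form does the path take as a whole? The blind forecast that the path would run in one stage holds: the path runs in one stage. At the transition state, the six atoms of the ring in which the bonds form and break lie roughly as in the chair form of cyclohexane.

How high does the path reach? One figure for the climb is a barrier of 30.7 kcal/mol at ωB97M-V/def2-TZVP//B3LYP-D3(BJ)/def2-SVP in the gas phase, in electronic energy, above the minimum at the reactant end of the path. The path's own figure is a barrier of 24.8 kcal/mol at B3LYP-D3(BJ)/def2-SVP in the gas phase, in electronic energy, above the minimum at the reactant end of the path. The blind forecast of 26.0 kcal/mol for the barrier in electronic energy above the minimum at the reactant end of the path at B3LYP-D3(BJ)/def2-SVP in the gas phase lies 1.2 kcal/mol over the calculated value and counts as a hit.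

For C6-C8 and O2-C7 again, the calculation then finds that the point at 97% of the stretch of the path in which the bonds change has an electronic energy at B3LYP-D3(BJ)/def2-SVP in the gas phase of 3.2 kcal/mol above the minimum at the reactant end of the path, with 1.73 Å for C6-C8 (bond order 0.84), 2.53 Å for O2-C7 (0.03). From the point at 97% of that stretch the energy has 11.1 kcal/mol yet to fall to the minimum at the product end of the path. The calculation gives a reaction energy of -7.9 kcal/mol at B3LYP-D3(BJ)/def2-SVP in the gas phase, in electronic energy, between the minima at the two ends of the path.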